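`[N-:2]=[N+:4]=[O:1].CC(C)O[CH:7]=[C:6](C)C>>CC(C)O[C@H:7]1[N:2]=[N:4][O:1][C:6]1(C)C`

`[N-:2]=[N+:4]=[O:1].CCOC(=O)[CH:7]=[C:6](C)C>>CCOC(=O)[C@H:7]1[N:2]=[N:4][O:1][C:6]1(C)C`

One class holds both reactions shown: taken from left to right as drawn, either one is a 1,3-dipolar cycloaddition of nitrous oxide to an alkene.

The two reactions differ in one group on C7: an isopropoxy group, bonded through its oxygen atom, in the isopropoxy member, and an ethoxycarbonyl group, bonded through its carbonyl carbon, in the ethoxycarbonyl member. The left-hand side of each reaction holds two separate molecules. One is nitrous oxide, the chain N2, N4, O1 with a formal negative charge on N2 and a formal positive charge on N4. The other is an alkene with the double bond C6-C7, where C6 carries two methyl groups and C7 carries one hydrogen atom and the varied group. The right-hand side of each reaction holds a single molecule with a five-membered ring, made up of O1, N4, N2, C7 and C6, and free of formal charges. Two bonds are new on that side: O1-C6 forms and N2-C7 forms. C6-C7 drops to a single bond, and O1-N4 drops to a single bond. No bond between two atoms is gone altogether. The varied group stands directly on C7, an atom whose bonds change, on both sides: on the alkene carbon at the left, and on the ring carbon bonded to N2 and C6 at the right.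

Neither the kind of energy nor the medium changes: each number is an electronic reaction energy in the gas phase; lower means further towards the negative; at 1.0 kcal/mol or less apart, two reaction energies are too close to call; structures are not part of the comparison: reactants and products are those optimised at B3LYP-D3(BJ)/def2-SVP for both levels; either member's reaction energy is a difference between the separate, relaxed molecules of the two sides: right-hand side less left-hand side. At B3LYP-D3(BJ)/def2-SVP the reaction energy of the isopropoxy member is -8.8 kcal/mol and that of the ethoxycarbonyl member -3.1 kcal/mol: a difference of 5.7 kcal/mol, and the isopropoxy member lies lower. At B3LYP-D3(BJ)/def2-TZVP, -4.2 kcal/mol is computed as the reaction energy of the isopropoxy member, 0.8 kcal/mol as that of the ethoxycarbonyl member: a difference of 5.0 kcal/mol, and the isopropoxy member lies lower. The difference, the ethoxycarbonyl member's reaction energy less the isopropoxy member's, is what a formal exchange would cost or give: the ethoxycarbonyl member's reaction forwards together with the isopropoxy member's backwards. As the level changes, the isopropoxy member's reaction energy shifts by +4.6 kcal/mol, the ethoxycarbonyl member's by +3.9 kcal/mol; with its sign, the difference is +5.7 kcal/mol before and +5.0 kcal/mol after the change, 0.7 kcal/mol apart. In this class, where 245 pairs of 216 reactions are counted, the median sizes are 3.9 kcal/mol for the shift of a reaction energy and 0.4 kcal/mol for the change of a difference; in eight pairs out of ten the change stays at 0.8 kcal/mol or less; a lower member can be named at B3LYP-D3(BJ)/def2-SVP in 179 pairs: at B3LYP-D3(BJ)/def2-TZVP the same member is lower in 162, the other in none, and the call is too close in 17; this pair is one of the pairs counted for the class. In the case of one more pair from this class, the difference at B3LYP-D3(BJ)/def2-TZVP can be put equal to the one at B3LYP-D3(BJ)/def2-SVP, a rule that is off by 0.8 kcal/mol or less eight times out of ten; the lower member stays the lower in 162 of 179 pairs that can be ranked; for a single reaction energy the median shift is 3.9 kcal/mol: at least twice a difference's 0.4 kcal/mol; whether either level is right in itself, these counts do not say. The rule, applied to this pair, misses by 0.7 kcal/mol, within the 0.8 kcal/mol allowed; at B3LYP-D3(BJ)/def2-SVP as at B3LYP-D3(BJ)/def2-TZVP, the lower reaction energy belongs to the isopropoxy member.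

How often such an estimate holds was counted on some computed cases of the class; for further cases it may hold less often.

With the geometries unchanged, a better level, ωB97M-V/def2-TZVP, gives reaction energies of -13.8 kcal/mol for the isopropoxy member and -9.2 kcal/mol for the ethoxycarbonyl member. In electronic energy the step for the ethoxycarbonyl member is therefore downhill, not uphill.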